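Groups at the reacting atoms come first. In `Brc1ccc([C:5]#[N+:4][CH2-:8])cc1`, C5 carries a para-bromophenyl ring and C8 is a methylene end with hydrogens alone. In `CN(C)C(=O)[C:1]#[N:7]`, C1 carries the dimethylamide group through its carbonyl carbon, and N7 is the terminal atom of the cyano group, with no substituent. The whole step as drawn: `Brc1ccc([C:5]#[N+:4][CH2-:8])cc1.CN(C)C(=O)[C:1]#[N:7]>>CN(C)C(=O)[C:1]1=[N:7][CH2:8][N:4]=[C:5]1c1ccc(Br)cc1`. As drawn, from left to right, this step is a 1,3-dipolar cycloaddition of a nitrile ylide to a cyano group. Left side, two separate molecules. The ylide has its formal charges on neighbouring atoms, plus on N4 and minus on C8, and N4 is also tied to C5 by the carbon-nitrogen triple bond. Its two ends are C5 and C8, with N4 between them. Right side, one neutral molecule, `CN(C)C(=O)[C:1]1=[N:7][CH2:8][N:4]=[C:5]1c1ccc(Br)cc1`, with those formal charges gone. Two bonds are new: C5-C1 forms between the aryl-bearing end of the ylide and the cyano carbon, and C8-N7 forms between the methylene end and the cyano nitrogen. No bond is drawn as broken. The new pair closes a five-membered ring, three atoms from the ylide and two from the cyano group. C1-N7 is drawn triple on the left and double in the ring, and the ylide's triple bond is likewise drawn double there. The dimethylamide group and the para-bromophenyl ring stand on neighbouring ring carbons, C1 and C5. Each reaction energy is the difference between the separate, relaxed molecules of the two sides: what the product side has, less what the reactant side has; the class is one in which two molecules become one; the geometries, the harmonic frequencies and the energies all come from one level, B3LYP-D3(BJ)/def2-SVP in the gas phase; each species counts as an ideal gas at 1 atm, 298.15 K; what is called the entropy term is minus the temperature times the change of entropy: plus where entropy is lost, minus where it is gained. The electronic reaction energy of this step, -64.3 kcal/mol, becomes -45.5 kcal/mol in free energy: the correction amounts to +18.8 kcal/mol. The entropy term alone comes to +14.9 kcal/mol: the product is one molecule where two moved and turned freely, and that motion is now vibration; the rest of the correction, +3.9 kcal/mol, is zero-point energy and thermal enthalpy. Taking every class together, over 30,148 computed steps in which two molecules become one, none larger than 28 non-hydrogen atoms, the corrections centre on a median of +18.1 kcal/mol, with four in five between +16.0 kcal/mol and +19.8 kcal/mol; without a class to go by, the rule by the count of molecules gives the estimate: the electronic reaction energy plus 18.1 kcal/mol, with a margin of 2.1 kcal/mol. That margin comes from the classes counted, most of them cycloadditions, and does not hold for every class: many steps that join two molecules add only about 15 kcal/mol. Taken by itself, this class has 54 counted steps with a median correction of +18.9 kcal/mol, and +18.4 kcal/mol to +19.9 kcal/mol holds four in five; the step told here stands inside that range. The class's own rule puts the reaction energy in free energy of a further step of the class at its electronic reaction energy plus 18.9 kcal/mol, margin 1.0 kcal/mol (how far that range reaches from its median: at least four in five of the counted steps stay within that margin); what the margin covers is the correction's spread, not the error of a reaction energy. This step by the count of molecules: -46.2 kcal/mol, against -45.5 kcal/mol from the calculation, a gap of 0.7 kcal/mol, inside the count's margin of 2.1 kcal/mol. With the class known, -64.3 kcal/mol plus 18.9 kcal/mol comes to -45.4 kcal/mol, which leaves 0.1 kcal/mol to the computed -45.5 kcal/mol, inside the class's margin of 1.0 kcal/mol; the nearer estimate is the class's.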